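`FC(F)(F)C(F)(F)[C:7](/[CH:5]=[CH:3]/CCC[CH:9]=[CH2:2])=[CH2:8]`

On C7 sits the pentafluoroethyl group, and beside it stand the methylene end C8 and C5: `FC(F)(F)C(F)(F)[C:7](/[CH:5]=[CH:3]/CCC[CH:9]=[CH2:2])=[CH2:8]>>FC(F)(F)C(F)(F)[C:7]1=[CH:5][C@@H:3]2CCC[C@@H:9]2[CH2:2][CH2:8]1`. C5 and C3 each carry one hydrogen. C3 holds a chain of three methylene carbons that runs to C9, and C9 ends in the methylene carbon C2. The step drawn here, read from left to right, is an intramolecular Diels-Alder reaction. Two bonds form, C3-C9 and C8-C2. C5-C7 rises to a double bond, C3-C5 drops to a single bond, C7-C8 drops to a single bond and C9-C2 drops to a single bond.

What may one expect from this much? The forecaster reasoned that the alkene carries no activating group. It reasoned that the fluorinated group on C7 should give a small polarisation and no large acceleration. The forecaster expected the real help to come from the tether, which should hold the two partners in proximity. In the forecaster's view the barrier would be that of a thermal ring closure between unactivated partners, eased by the tether. The forecaster reasoned that the tether pins C3 and C9 close together, so C3-C9 should change first and C8-C2 should trail. The transition state should sit midway between the two ends of the path. The path should run in a single stage with no intermediate plateau.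

None of that counts until it is tested. For what comes, energies are given in electronic energy at B3LYP-D3(BJ)/def2-SVP in the gas phase, unless something else is named, and a barrier is counted from the minimum at the reactant end of the path. By bond order is meant the Wiberg bond order in the IAO basis.

How far apart do C3 and C9 stand, and C8 and C2? 1% into the stretch of the path in which the bonds change, the electronic energy at B3LYP-D3(BJ)/def2-SVP in the gas phase stands at 6.7 kcal/mol above the minimum at the reactant end of the path; C3-C9 is 2.74 Å long (bond order 0.04), C8-C2 is 2.71 Å long (0.06).

Where does the transition state lie? The transition state lies at 44% of the stretch of the path in which the bonds change. How high is it? The calculation finds a barrier in electronic energy above the minimum at the reactant end of the path at B3LYP-D3(BJ)/def2-SVP in the gas phase that comes to 16.5 kcal/mol. Beside it stands a barrier in electronic energy above the minimum at the reactant end of the path at ωB97M-V/def2-TZVP//B3LYP-D3(BJ)/def2-SVP in the gas phase that comes to 21.6 kcal/mol. On the height itself, the blind forecast of 27.0 kcal/mol for the barrier in electronic energy above the minimum at the reactant end of the path at B3LYP-D3(BJ)/def2-SVP in the gas phase was 10.5 kcal/mol too high. The blind forecast that the transition state would be central does not hold: judged by how far the bond changes have come, the transition state is early.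

Where do C3-C9 and C8-C2 pass the middle of their change? C3-C9 is half changed at 57% of the stretch of the path in which the bonds change, and C8-C2 is half changed at 50% of that stretch. As for the sequence of the two bonds, the blind forecast that C3-C9 would change before C8-C2 along the path has the numbers leaning against it: they put C8-C2 ahead, though not by enough on every measure for a firm call.

How many stages does the path have? The forecast that the path would run in one stage holds: the path has a single stage.

How long are C3-C9 and C8-C2 at the far edge of the stretch? 98% into the stretch of the path in which the bonds change, the electronic energy at B3LYP-D3(BJ)/def2-SVP in the gas phase stands at 25.9 kcal/mol below the minimum at the reactant end of the path; C3-C9 is 1.75 Å long (bond order 0.90), C8-C2 is 1.59 Å long (0.98). At 98% of that stretch the path is not yet at its end: the energy there lies 13.8 kcal/mol above the minimum at the product end of the path. The whole step has a reaction energy in electronic energy between the minima at the two ends of the path at B3LYP-D3(BJ)/def2-SVP in the gas phase that comes to -39.7 kcal/mol.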